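`FC(F)[C:9]#[N+:7][S-:8].C[C:4](c1cccs1)=[O:6]`

Start with what sits on the atoms that have to react. In the first partner, C9 carries a difluoromethyl group and is triple-bonded to N7. N7 bears a formal positive charge and is bonded to S8, which bears a formal negative charge and stands at the end of the chain. In the second partner, C4 is a ketone carbon: it carries a methyl group and a thiophene ring, attached at the ring carbon next to the ring sulfur, and it is double-bonded to O6.

Drawn out, the step is `FC(F)[C:9]#[N+:7][S-:8].C[C:4](c1cccs1)=[O:6]>>C[C@:4]1(c2cccs2)[S:8][N:7]=[C:9](C(F)F)[O:6]1`.

As drawn, from left to right, this step is a 1,3-dipolar cycloaddition of a nitrile sulfide to a carbonyl group.

Two bonds form, C9-O6 and S8-C4. The product holds a five-membered ring. Going round it from C4, one meets S8, N7, C9 and O6. The methyl group and the thiophene ring stay on C4, and the difluoromethyl group stays on C9. O6-C4 drops to a single bond. C9-N7 is drawn triple on the left and double on the right. A chemist reading this wants to know where the top of the climb sits, how high it stands, and what the finished ring pays back.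

For the numbers that come, unless the sentence names something else, read every energy as electronic energy at B3LYP-D3(BJ)/def2-SVP in the gas phase and every barrier as measured from the complex of the two partners. For the bonds, by bond order is meant the Wiberg bond order in the IAO basis, by charge the IAO charge.

The two distances to watch are C9-O6 and S8-C4, the pair that the drawing adds. Take them near the start of the stretch. The point at 3% of the stretch of the path in which the bonds change has an electronic energy at B3LYP-D3(BJ)/def2-SVP in the gas phase of 6.3 kcal/mol above the complex of the two partners, with 2.30 Å for C9-O6 (bond order 0.06), 3.08 Å for S8-C4 (0.06).

Where does the transition state lie on the way?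

The transition state comes at 35% of the stretch of the path in which the bonds change. The two forming bonds have made 31% of their change in bond order at the transition state, on average: by that measure (under 40% early, over 60% late) it is early; where it lies on the way, in per cent of the stretch, is another measure. The path has a single stage.

How high is that transition state?

The climb comes out as a barrier of 13.5 kcal/mol in electronic energy above the complex of the two partners at B3LYP-D3(BJ)/def2-SVP in the gas phase. Beside it stands a barrier of 15.3 kcal/mol in electronic energy above the complex of the two partners at ωB97M-V/def2-TZVP//B3LYP-D3(BJ)/def2-SVP in the gas phase.

Now the other side of the transition state, with C9-O6 and S8-C4 in view again. The point at 52% of the stretch of the path in which the bonds change has an electronic energy at B3LYP-D3(BJ)/def2-SVP in the gas phase of 8.5 kcal/mol above the complex of the two partners, with 1.58 Å for C9-O6 (bond order 0.72), 2.72 Å for S8-C4 (0.39).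

From the point at 52% of that stretch the energy has 26.5 kcal/mol yet to fall to the minimum at the product end of the path. The calculation gives a -18.0 kcal/mol reaction energy in electronic energy between the minima at the two ends of the path at B3LYP-D3(BJ)/def2-SVP in the gas phase. This step's reaction energy is better taken from ωB97M-V/def2-TZVP, which on the same geometries gives -29.1 kcal/mol.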